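Which bonds change in the reaction `CC(C)(C)Oc1ccc(-[c:6]2[n:2][s:5][c:1](=O)[o:9]2)s1>>CC(C)(C)Oc1ccc([C:6]#[N+:2][S-:5])s1.O=[C:1]=[O:9]`, and what do the calculations give for its barrier and for a next step of its class?

In the reactant `CC(C)(C)Oc1ccc(-[c:6]2[n:2][s:5][c:1](=O)[o:9]2)s1`, C6 bears a thiophene ring through one of the two carbons next to the thiophene sulfur, and the other carbon next to that sulfur carries a tert-butoxy group through its oxygen. C6 is also bonded to N2 and O9 within the heterocycle, a five-membered ring that runs C6, N2, S5, C1, O9. C1 bears a carbonyl oxygen outside the ring and is bonded to S5 on one side and O9 on the other. N2 and S5 carry no substituents beyond their ring neighbours. As drawn, from left to right, this step is a loss of carbon dioxide from a 1,3,4-oxathiazol-2-one to a nitrile sulfide.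

Two ring bonds break, C6-O9 and S5-C1. These breaks divide the ring into two fragments: C6, N2 and S5 in one, C1 and O9 in the other. N2 and S5 stay joined. No bond of the thiophene ring or of the tert-butoxy group changes. The nitrile sulfide has a new triple bond in C6-N2, and C6 still bears the thiophene ring. N2 now bears a formal positive charge, and S5, the end atom of the chain, a formal negative charge. In carbon dioxide `O=[C:1]=[O:9]`, C1-O9 is a double bond, and C1 bears its former carbonyl oxygen by a second double bond.

On geometries from B3LYP-D3(BJ)/def2-SVP throughout: electronic energies in the gas phase, with barriers from the reactant at its lowest located minimum. From M06-2X/def2-TZVP to ωB97M-V/def2-TZVP this step's barrier goes from 39.9 kcal/mol to 40.6 kcal/mol: by +0.7 kcal/mol. For that change the class's median is +1.1 kcal/mol over 170 steps computed alike; eight of ten lie between +0.7 kcal/mol and +1.2 kcal/mol; this step lies at the lower edge of that span. What to allow for on a next step of this class computed alike: 0.4 kcal/mol around the barrier at M06-2X/def2-TZVP with the class's median added, as in eight of ten or more of these steps. On this step itself 39.9 kcal/mol with the median added gives 41.0 kcal/mol, 0.4 kcal/mol from the 40.6 kcal/mol at ωB97M-V/def2-TZVP: within that allowance; with nothing added the two barriers lie 0.7 kcal/mol apart; this step is itself among the 170 steps counted.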